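In `FC(F)(F)Oc1ccc([C:8]#[N+:7][S-:5])cc1.N#C[C:9]#[C:3]C#N>>N#C[c:9]1[c:8](-c2ccc(OC(F)(F)F)cc2)[n:7][s:5][c:3]1C#N` an aryl ring sits on C8, and a cyano group sits on each of C9 and C3. The step drawn here, read from left to right, is a 1,3-dipolar cycloaddition of a nitrile sulfide to an alkyne.

The aryl ring on C8 is a benzene ring with a trifluoromethoxy group on the carbon opposite the point of attachment. In `FC(F)(F)Oc1ccc([C:8]#[N+:7][S-:5])cc1`, C8 is joined by a triple bond to N7, and N7 is joined to S5. The reacting part of this molecule is the three-atom chain C8, N7, S5, with a formal plus charge on N7 and a formal minus charge on S5. S5 carries nothing beyond N7. The other molecule, `N#C[C:9]#[C:3]C#N`, is an unbranched chain of six atoms, with the carbon-carbon triple bond C9-C3 at its centre and a cyano group at each end of that bond. Both ends carry the same group, so exchanging C9 and C3 gives the same molecule. None of the atoms C8, S5, C9 and C3 bears a hydrogen.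

Two new bonds join the molecules: C8-C9 forms at one end of the chain, and S5-C3 forms at the other. N7 gains no new neighbour and stays between C8 and S5. C8-N7 is drawn triple on the left and is a ring bond on the right. C9-C3 is likewise drawn triple on the left and is a ring bond on the right. The product `N#C[c:3]1[s:5][n:7][c:8](-c2ccc(OC(F)(F)F)cc2)[c:9]1C#N` holds one new five-membered ring of three carbons, a nitrogen and a sulfur, and it carries no formal charge. In that ring C8 bears the aryl ring, C9 and C3 each bear a cyano group, and S5 is bonded to N7 and C3.

Electronic energies in the gas phase, barriers from the complex of the two partners; both levels on geometries from B3LYP-D3(BJ)/def2-SVP. Counted from the separated molecules this step's barrier at B3LYP-D3(BJ)/def2-SVP is 1.6 kcal/mol: the two first bind to a complex 7.7 kcal/mol below them, and it is from that complex that the climb to the saddle point starts; so the barriers here count from it. One caution: in a basis of this size each partner borrows the other's basis functions once the two are close, which lowers the complex and the transition state by a few kcal/mol against the separated molecules (basis-set superposition). -0.4 kcal/mol: by so much this step's barrier moves from B3LYP-D3(BJ)/def2-SVP, 9.3 kcal/mol, to ωB97M-V/def2-TZVP, 8.9 kcal/mol. Of its class 363 steps are computed alike: for them that move has a median of +2.1 kcal/mol, and eight of ten lie between +0.8 kcal/mol and +3.1 kcal/mol: this step lies under the lower end of that span. Add the class's median to a barrier at B3LYP-D3(BJ)/def2-SVP: in eight of ten or more of these steps the sum lay within 1.3 kcal/mol of the barrier at ωB97M-V/def2-TZVP; on a next step of the class allow for as much. This step's own sum, 11.4 kcal/mol, misses its barrier at ωB97M-V/def2-TZVP by 2.5 kcal/mol: more than the allowance; with nothing added the two barriers lie 0.4 kcal/mol apart; this step is one of the 363 steps counted.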